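The bonds at stake in `Clc1cccc(-c2cn[c:9]([N:4]=[N+:2]=[N-:1])[n:7]c2)c1>>Clc1cccc(-c2cn[c:9]3[n:4][n:2][n:1][n:7]3c2)c1` are N7-N1, C9-N4 and N2-N1. N7-N1 forms: the terminal nitrogen N1 of the azide chain closes on the ring nitrogen N7. C9-N4 gains double-bond character. N2-N1, drawn double in the azide, goes the other way in bond order. No bond breaks. The product carries a five-membered ring fused to the original six-membered ring. The step drawn here, read from left to right, is an azide-tetrazole ring closure.

What has to be known before any one number can be called the barrier? From which point is it counted, at which level, and in which medium? A convention comes first: the level is ωB97M-V/def2-TZVP//B3LYP-D3(BJ)/def2-SVP in the gas phase and the energies are given in electronic energy, unless something else is named; a barrier is counted from the reactant at its lowest located minimum. For this closure the calculation finds a 24.2 kcal/mol barrier in electronic energy above the reactant at its lowest located minimum at ωB97M-V/def2-TZVP//B3LYP-D3(BJ)/def2-SVP in the gas phase.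

From where is that counted? One molecule closes on itself here, so there are no two partners to separate. The end of the path offers a starting point of its own, though. Counted from there, the saddle point carries a 24.1 kcal/mol barrier in electronic energy above the minimum at the reactant end of the path at ωB97M-V/def2-TZVP//B3LYP-D3(BJ)/def2-SVP in the gas phase.

What happens when the geometries stay and the level changes? On the geometries optimised at B3LYP-D3(BJ)/def2-SVP, the saddle point's and those of the minima on both sides, the barrier in electronic energy above the reactant at its lowest located minimum in the gas phase comes to 25.0 kcal/mol at B3LYP-D3(BJ)/def2-SVP, 22.1 kcal/mol at B3LYP-D3(BJ)/6-31G(d), 26.8 kcal/mol at M06-2X/6-311+G(d,p), 27.7 kcal/mol at M06-2X/def2-TZVP and 24.2 kcal/mol at ωB97M-V/def2-TZVP. Each of these can also be set against the level of the geometries themselves. Begin with the same functional and another basis set: going from B3LYP-D3(BJ)/def2-SVP to B3LYP-D3(BJ)/6-31G(d)//B3LYP-D3(BJ)/def2-SVP, in electronic energy in the gas phase, lowers the barrier, counted from the reactant at its lowest located minimum, by 2.9 kcal/mol. Now a different functional: going from B3LYP-D3(BJ)/def2-SVP to M06-2X/6-311+G(d,p)//B3LYP-D3(BJ)/def2-SVP, in electronic energy in the gas phase, raises the barrier, counted from the reactant at its lowest located minimum, by 1.8 kcal/mol. One further basis set for that functional remains: going from B3LYP-D3(BJ)/def2-SVP to M06-2X/def2-TZVP//B3LYP-D3(BJ)/def2-SVP, in electronic energy in the gas phase, raises the barrier, counted from the reactant at its lowest located minimum, by 2.8 kcal/mol.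

And does a surrounding continuum matter to the count? Three treatments answer this. In the first, going from the gas phase to the SMD (solvation model based on density) continuum model of toluene at B3LYP-D3(BJ)/def2-SVP, in electronic energy, lowers the barrier, counted from the reactant at its lowest located minimum, by 1.7 kcal/mol. In the second, going from the gas phase to a conductor-like polarizable continuum model of acetonitrile at B3LYP-D3(BJ)/def2-SVP, in electronic energy, lowers the barrier, counted from the reactant at its lowest located minimum, by 2.1 kcal/mol. In the third, going from the gas phase to the SMD (solvation model based on density) continuum model of acetonitrile at B3LYP-D3(BJ)/def2-SVP, in electronic energy, lowers the barrier, counted from the reactant at its lowest located minimum, by 3.0 kcal/mol.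

Where does the step lead? The closure has a reaction energy of 1.1 kcal/mol in electronic energy between the minima at the two ends of the path at ωB97M-V/def2-TZVP//B3LYP-D3(BJ)/def2-SVP in the gas phase. The path has a reaction energy of 6.5 kcal/mol in electronic energy between the minima at the two ends of the path at B3LYP-D3(BJ)/def2-SVP in the gas phase.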